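The reactant end of the path holds two separate partners, with every bond still as drawn. The first partner is `C/[N+:9]([CH2-:5])=[CH:7]\[C:3](C)=O`. In it N9 carries a methyl group and a formal positive charge; it is bonded to the methylene end C5, which bears the formal negative charge, and by a double bond to C7. C7 carries one hydrogen and the acetyl group whose carbonyl carbon is C3. The second partner is `CC(=O)[C:1]#[CH:4]`, a terminal alkyne: the triple bond C1-C4 links C1, which bears the other acetyl group, to C4, which bears one hydrogen. The step as drawn is `C/[N+:9]([CH2-:5])=[CH:7]\[C:3](C)=O.CC(=O)[C:1]#[CH:4]>>CC(=O)[C:1]1=[CH:4][CH2:5][N:9](C)[C@@H:7]1[C:3](C)=O`.

As drawn, from left to right, this step is a 1,3-dipolar cycloaddition of an azomethine ylide to an alkyne.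

Two bonds form, C7-C1 and C5-C4. The drawn product has a five-membered ring containing one nitrogen atom. C1-C4 stands there as a double bond and C7-N9 as a single bond, and C1 still bears its acetyl group. C7 is a stereocentre carrying the other acetyl group, C4 still carries its hydrogen, C5 is a ring methylene group, and N9 is a neutral nitrogen with its methyl group. Following the path from the reactant end settles what the structures leave open.

What follows is electronic energy at B3LYP-D3(BJ)/def2-SVP in the gas phase, with each barrier counted from the complex of the two partners, wherever nothing else is named. The bond orders are of Wiberg's kind, in the IAO basis.

Where does the transition state lie? 14% of the stretch of the path in which the bonds change lies before the transition state. The atoms to look at there are C7 and C1, and C5 and C4. 14% of the way along the stretch of the path in which the bonds change, the electronic energy at B3LYP-D3(BJ)/def2-SVP in the gas phase lies 1.9 kcal/mol above the complex of the two partners; C7-C1 measures 2.74 Å (bond order 0.11), C5-C4 measures 2.31 Å (0.26). How high is the barrier? The calculation gives a 1.9 kcal/mol barrier at B3LYP-D3(BJ)/def2-SVP in the gas phase, in electronic energy, above the complex of the two partners, and beside it stands a 3.8 kcal/mol barrier at ωB97M-V/def2-TZVP//B3LYP-D3(BJ)/def2-SVP in the gas phase, in electronic energy, above the complex of the two partners. How far have the two forming bonds changed at the transition state? The two forming bonds have made 15% of their change in bond order at the transition state, on average: by that measure (under 40% early, over 60% late) it is early; where it lies on the way, in per cent of the stretch, is another measure.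

Do C5-C4 and C7-C1 change together or one after the other? Along the path C5-C4 changes before C7-C1. Where along the stretch does each of them reach the midpoint of its change? C5-C4 reaches half of its change at 29% of the stretch of the path in which the bonds change, and C7-C1 reaches half of its change at 64% of that stretch.

C7, C1, C5 and C4 are again the atoms to look at. 75% of the way along the stretch of the path in which the bonds change, the electronic energy at B3LYP-D3(BJ)/def2-SVP in the gas phase lies 31.2 kcal/mol below the complex of the two partners; C7-C1 measures 1.93 Å (bond order 0.67), C5-C4 measures 1.55 Å (0.96). At 75% of that stretch the path is not yet at its end: the energy there lies 34.7 kcal/mol above the minimum at the product end of the path. The step as a whole carries a -65.9 kcal/mol reaction energy at B3LYP-D3(BJ)/def2-SVP in the gas phase, in electronic energy, between the minima at the two ends of the path.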